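A: Two drawings to begin with: `C=C/[CH:11]=[C:9](/[O:1]C)[NH2:10]>>C=C[CH:11]([O:1]C)[C-:9]=[NH2+:10]` is the first reaction and `Nc1cn[cH:4][n:3]c1>>NC1=C[NH:3][C-:4]=[N+]=C1` is the second reaction.

B: Start with C9 in the first reaction and tell me what it carries.

A: What goes in is an open chain of four carbons with two carbon-carbon double bonds joined by a single bond. One of these double bonds is the vinyl group at the chain end, and it stands on C11. The other joins C11 to C9. C9 also carries the methoxy group through O1 and the amino group through N10, and C11 carries one hydrogen.

B: Follow O1 and its methyl group.

A: O1 keeps its methyl group throughout and moves over to the neighbouring carbon. C11-O1 forms and C9-O1 breaks, in the same step. The methoxy group ends on C11, one atom along the chain from where it started.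

B: Now take the C9-N10 bond and the C9-C11 bond.

A: C9-N10 rises to a double bond and C9-C11 drops to a single bond. C11 ends with four single bonds: to its hydrogen, to O1, to the vinyl group and to C9. C9 ends with two neighbours, C11 and N10, and a formal negative charge. N10 keeps both its hydrogens and takes a formal positive charge.

B: The vinyl group on C11 looks like a bystander in the drawing.

A: Its double bond stands on both sides of the arrow. Every hydrogen stays on its atom too: on the vinyl group, on C11, on N10 and on the methyl group.

B: Give me the ring at the transition state for C9, C11 and O1.

A: In the transition state C9, C11 and O1 form a ring of three atoms, and C9-N10 lies outside that ring. Each barrier is counted from the minimum at the reactant end of the path; all stand at ωB97M-V/def2-TZVP on geometries from B3LYP-D3(BJ)/def2-SVP in the gas phase. Zero-point and thermal terms come from a frequency calculation at B3LYP-D3(BJ)/def2-SVP, at 298.15 K. From electronic energy to free energy, the first reaction's barrier in kcal/mol reads 93.9 (electronic energy), 90.6 (zero-point energy added), 91.0 (enthalpy), 90.0 (free energy, harmonic, 1 atm), 90.2 (free energy, low modes after Grimme, 1 M).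

B: Turn to H4 in the second reaction and the ring around it.

A: What goes in here is a six-membered ring of four carbons and two nitrogens, drawn with three alternating double bonds, and an amino group stands on one ring carbon. The ring carbon opposite the amino group is C4, which bears H4 and stands between the two ring nitrogens. One of these nitrogens is N3. The other hydrogens sit on the amino group and on the two ring carbons next to it.

B: Follow H4 away from C4.

A: H4 moves to the neighbouring ring atom: N3-H4 forms and C4-H4 breaks. The ring stays closed and the amino group stands where it stood.

B: Give me the formal charges around C4 in the drawn product.

A: C4 ends with a formal negative charge. The ring nitrogen on its other side takes a formal positive charge, with a double bond to C4 and a double bond to the next ring carbon. N3 ends with three single bonds: to the former H4, to C4 and to a ring carbon. The second reaction's barrier in kcal/mol: electronic energy 93.0; with zero-point energy 88.2; enthalpy 88.5; free energy (harmonic, 1 atm) 87.9; free energy (low modes after Grimme, 1 M) 87.9. Moving the standard state from 1 atm to 1 M leaves both free-energy barriers as they are: in each reaction one species goes in and one saddle point comes out. The low modes' treatment after Grimme moves the first reaction's barrier by about +0.1 and the second's by about 0.0 kcal/mol in the last step, apart from the standard state.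

B: Set the two carbons with the formal negative charge next to each other, and then the groups that move.

A: In the first reaction the carbon is C9, and it stands beside N10 with its formal positive charge. In the second reaction it is C4, beside the ring nitrogen with the formal positive charge. The moving group is a methoxy group in the first reaction and a hydrogen in the second reaction, and in both it ends on the atom next to the one it started from. The first reaction happens along an open chain, the second reaction around a ring. Both drawings hold an amino group: in the first reaction on the carbon that changes its neighbours, in the second reaction on a ring carbon opposite the moving hydrogen. Side by side in the drawings, one or more of the bonds that form or break in the second reaction end at a hydrogen atom, in the first reaction none does; both start from one molecule and end as one; the two are paired because their electronic barriers lie within 5.0 kcal/mol, their heavy atoms within three, they share no molecule and are not of one class. The two barriers, within 1.0 kcal/mol of each other in electronic energy, lie 2.3 kcal/mol apart in free energy (low modes after Grimme, 1 M), the first reaction's the higher. Step by step, the first reaction's barrier less the second's changes by +1.5 with zero-point energy, by +0.1 on the way to enthalpy, by -0.4 on the way to free energy and by +0.2 kcal/mol in the last step: together +1.4 kcal/mol, from +0.9 kcal/mol in electronic energy to +2.3 kcal/mol in free energy (low modes after Grimme, 1 M); a plus raises the first reaction's barrier against the second's. The largest of the four parts is that of zero-point energy; in 74 of every 100 pairs of this kind (a hydrogen at the changing bonds in one reaction alone; both from one molecule to one) chosen as this one is, computed alike, in which one step leads at all, the same step leads. Adding zero-point energy moves the second reaction's barrier by -4.8 and the first reaction's by -3.3 kcal/mol: the second reaction's step is the lower.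

B: C4-H4 sits on the ring carbon between the two ring nitrogens of the second reaction.

A: As drawn, the first reaction starts with nine bonds to hydrogen, the second with five. The first reaction has nine modes above 2,500 cm-1 in the reactant and nine at the saddle point; the second has five and four; in both the first count equals the number of bonds to hydrogen atoms; C4-H4, the one bond to hydrogen that breaks in the second reaction, stands beside one such mode that is missing at its saddle point; the first reaction has no bond to hydrogen that breaks and keeps every such mode. Of the two zero-point steps the modes above 2,500 cm-1 give -0.7 in the first reaction and -4.5 kcal/mol in the second, the lower in the second reaction; all other modes together give -2.6 in the first and -0.3 kcal/mol in the second. The zero-point step is the lower where a hydrogen is among the atoms whose bonds form or break, as in 79 of 100 pairs of this kind; here every pair of the kind is counted, whichever step leads, and only the two zero-point steps are compared. Stretches of bonds to hydrogen make up the modes above 2,500 cm-1; the second reaction's saddle point has one such stretch fewer than the reactant, that of the bond to hydrogen that breaks, and that stretch's zero-point energy comes off the barrier; of the gap of 3.8 kcal/mol that the modes above 2,500 cm-1 put between the two zero-point steps, all other modes together close 2.3 kcal/mol again.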